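Question: in the step `O=S(=O)(c1ccccc1)[CH:6]=[N+:2]=[N-:7].C/[CH:9]=[CH:1]\C=O>>C[C@H:9]1[N:7]=[N:2][C@@H:6](S(=O)(=O)c2ccccc2)[C@H:1]1C=O`, how far along its path does the saddle point lie, and where does that place the step among others of its class?

C6-C1 and N7-C9 are the two bonds that have to be made. No bond breaks as drawn, and no atom leaves either molecule. C6-N2 drops to a single bond, and C1-C9 drops to a single bond. N7-N2 is drawn as a double bond on both sides of the arrow.

The step drawn here, read from left to right, is a 1,3-dipolar cycloaddition of a diazo compound to an alkene.

The diazo compound is `[N-:7]=[N+:2]=[CH:6]S(=O)(=O)c1ccccc1`. Its carbon, C6, carries one hydrogen and a phenylsulfonyl group, attached through sulfur, and it is double-bonded to N2. N2 bears a formal positive charge and is double-bonded to the terminal nitrogen, N7, which bears a formal negative charge.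

The alkene is `C/[CH:9]=[CH:1]\C=O`, an aldehyde with four carbons in its chain. C1 carries one hydrogen and the formyl group. C9 carries one hydrogen and a methyl group. As drawn, the methyl and formyl groups stand cis across the C1-C9 double bond. Each alkene carbon therefore bears one carbon substituent, and the two substituents differ.

The labels say which end goes to which. C6 joins C1, so the carbon with the phenylsulfonyl group binds the carbon with the formyl group. N7 joins C9, so the terminal nitrogen binds the carbon with the methyl group.

The product is `C[C@H:9]1[N:7]=[N:2][C@@H:6](S(=O)(=O)c2ccccc2)[C@H:1]1C=O`. Its ring runs from C6 through N2, N7, C9 and C1 and back to C6. N2 and N7 stand side by side in that ring, joined by a double bond, and neither bears a formal charge in the drawing. C6 keeps its hydrogen and the phenylsulfonyl group, C1 keeps its hydrogen and the formyl group, and C9 keeps its hydrogen and the methyl group. C1 lies between C6 and C9, so the three substituted ring carbons form an unbroken row, with the formyl group on the middle one. All three are drawn as stereocentres with a defined configuration.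

At the saddle point the reacting atoms C6, N2, N7, C9 and C1 form a ring of five atoms, and the formyl C=O there is s-cis to the C1-C9 double bond.

At B3LYP-D3(BJ)/def2-SVP in the gas phase: electronic energies, counted from the complex of the two partners; a bond's progress is the share made of its change in Wiberg bond order between the path's two ends. This step's barrier is 19.0 kcal/mol and its reaction energy -22.3 kcal/mol. The saddle point in numbers: C6-C1 2.30 Å (bond order 0.30) and N7-C9 2.13 Å (bond order 0.36). On the mean the two forming bonds have come 34% of their way at the saddle point; the 657 steps of its class computed alike show a median of 34%, eight of ten between 27% and 39%: this step lies inside that span. These steps split at their median reaction energy, -23.3 kcal/mol: the more downhill half has its saddle points at a median of 32%, the other half at 37%: in this class the bonds have come less far at the saddle points of the more downhill steps; this step is of the less downhill half. Taken class by class, 87 classes computed alike: the classes' saddle points lie at a median of 27% in the third with the most downhill median reaction energies (-107.9 kcal/mol to -31.5 kcal/mol), 39% in the middle third, 51% in the third at the uphill end (-9.5 kcal/mol to +39.7 kcal/mol); this step's class, at -23.3 kcal/mol, belongs to the middle third; for related steps textbooks know this direction, the more downhill the earlier the saddle point, as the Hammond postulate. In this step's class the bonds have come within 7 points of the class's median in eight of ten or more of the steps: so much to allow for on a next step of the class; less far the more downhill that next step is. At the more reliable ωB97M-V/def2-TZVP the median reaction energy for this step's class would be about -31 kcal/mol in place of -23.3 kcal/mol.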